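How high is the barrier when this azide adds to this alkene, and what does the transition state look like?

The forecaster could see the structures, the bonds that change, the level and the medium, and it could see no number of the calculation. Let us put ourselves in the same place and look at the drawing, with labels on the reacting atoms: `N#Cc1ccc([N:5]=[N+:3]=[N-:4])cc1.CC(=O)[C:9](C)=[CH2:8]>>CC(=O)[C@:9]1(C)[N:5](c2ccc(C#N)cc2)[N:3]=[N:4][CH2:8]1`.

As drawn, from left to right, this step is a 1,3-dipolar cycloaddition of an azide to an alkene.

Partner A is `N#Cc1ccc([N:5]=[N+:3]=[N-:4])cc1`, which bears N3, N4 and N5, and partner B is `[CH2:8]=[C:9](C)C(C)=O`, which bears C8 and C9.

Take a moment to read the atoms off the drawing. N5 carries the ring with the cyano group, and N4 is the terminal nitrogen of the azide. C9 carries a methyl group and an acetyl group, and C8 is the methylene end of the double bond. Two bonds form, N5-C9 and N4-C8, and they close a ring of five atoms: C9, N5, N3, N4 and C8. N5-N3 drops to a single bond, and so does C9-C8. The path in question is the s-trans one: the oxygen of the non-reacting carbonyl group on C9 lies on the side of its bond to C9 away from the double bond C9-C8.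

The forecaster reasoned that the cyano group would drain electron density from the azide, which would make N4 a weaker nucleophile. The forecaster assumed that the acetyl group would make the alkene electron-poor, so the electronics should be poorly matched. The forecaster argued that this mismatch should raise the barrier, and that building a bond to a carbon that becomes quaternary should add to it. The forecaster also reasoned that counting from the complex would add the cost of organising both partners. The forecaster inferred its figure for the barrier from these costs.

For the lengths, the forecaster reasoned that N4-C8 should be the shorter and more advanced bond because it forms at the open methylene carbon. N5-C9 should lag because it forms at the carbon carrying the methyl and acetyl groups. The forecaster pictured a central transition state, with both distances still beyond bonding range and the ring already bent into shape.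

Now let us go to the calculation, one question at a time. The path runs in one stage.

Energies need a convention, and here the level is ωB97M-V/def2-TZVP//B3LYP-D3(BJ)/def2-SVP in the gas phase, the energies are given in free energy (low modes after Grimme, 1 atm) and a barrier is counted from the complex of the two partners, unless something else is named.

Level after level on the same structures (the saddle point and the minima on both sides, from B3LYP-D3(BJ)/def2-SVP), the barrier in free energy (low modes after Grimme, 1 atm) above the complex of the two partners in the gas phase reads 19.8 kcal/mol at B3LYP-D3(BJ)/def2-SVP, 18.2 kcal/mol at B3LYP-D3(BJ)/6-31G(d), 23.2 kcal/mol at M06-2X/6-31G(d), 24.7 kcal/mol at ωB97X-D/6-311+G(d,p) and 24.9 kcal/mol at ωB97M-V/def2-TZVP.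

The blind forecast of 29.0 kcal/mol for the barrier in free energy (low modes after Grimme, 1 atm) above the complex of the two partners at ωB97M-V/def2-TZVP//B3LYP-D3(BJ)/def2-SVP in the gas phase lies 4.1 kcal/mol over the calculated value.

Beyond the saddle point lies the ring, with a reaction energy that comes to -18.2 kcal/mol between the minima at the two ends of the path, in free energy (low modes after Grimme, 1 atm) at ωB97M-V/def2-TZVP//B3LYP-D3(BJ)/def2-SVP in the gas phase.

What does each partner pay to reach the geometry of the saddle point? The electronic distortion energy of partner B at B3LYP-D3(BJ)/def2-SVP in the gas phase, 7.9 kcal/mol, is smaller than that of partner A, 23.5 kcal/mol. Once distorted, the partners meet with an electronic interaction energy of -21.3 kcal/mol between the two distorted partners at the transition state at B3LYP-D3(BJ)/def2-SVP in the gas phase.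

Next, the geometry, taking the methylene end of the alkene as our starting place. The optimised saddle point has N4-C8 measuring 1.99 Å at the transition state.

The forecast of 2.05 Å for N4-C8 is 0.06 Å longer than the calculated value and counts as a hit.

At the substituted carbon, the structure shows N5-C9 measuring 2.24 Å.

The forecast of 2.35 Å for N5-C9 is 0.11 Å longer than the calculated value and counts as a hit.

The finished ring has N5-C9 measuring 1.48 Å at the product end of the path and N4-C8 measuring 1.47 Å.

Lengths are one measure, and bond orders are a second; the bond orders are of Wiberg's kind, in the IAO basis, at B3LYP-D3(BJ)/def2-SVP. The saddle point carries a bond order of 0.26 for N5-C9 at the transition state and a bond order of 0.46 for N4-C8. The bonds of the two partners stand at a bond order of 1.38 for N5-N3, a bond order of 1.44 for C9-C8 and a bond order of 2.05 for N3-N4.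

Read as progress, N5-C9 has covered 28% of the way to its product bond order, and N4-C8 has covered 45% of the way to its product bond order. The two forming bonds have made 37% of their change in bond order on average.

The blind forecast that the transition state would be central does not hold: the saddle point is early.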